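`O=C1C[C@H:4]2[O:2][C@@H:9]12`

A: In the reactant, C4 carries the hydrogen H4 and has a methylene group as neighbour, C9 is bonded to the carbonyl carbon, and O2 bridges C4 and C9. The drawn reactant has a four-membered ring carrying the carbonyl group, fused to a three-membered ring that holds the oxygen. Both rings share C4-C9. The step as drawn is `O=C1C[C@H:4]2[O:2][C@@H:9]12>>O=C1C[C-:4]=[O+:2][CH2:9]1`.

B: What has to change?

A: C4-C9 breaks, C4-H4 breaks, and C9-H4 forms, which moves H4 from C4 to C9. C4-O2 gains double-bond character. The product as drawn has a five-membered ring. Its formal charges are negative on C4 and positive on O2.

B: Where was the geometry found?

A: The saddle point and the minima on both sides were optimised at B3LYP-D3(BJ)/def2-SVP, and every other level here is a single point on those geometries. At the saddle point, three of the four named atoms form a ring, and a bond that changes lies outside it.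

B: Two questions are open, then. How high is the barrier for this step, and how far does the number differ from level to level?

A: Barriers are counted from the minimum at the reactant end of the path; unless something else is named they are given in electronic energy, in the gas phase, at B3LYP-D3(BJ)/def2-SVP. For this hydrogen shift and ring opening, the calculation gives a 61.7 kcal/mol barrier in electronic energy above the minimum at the reactant end of the path at B3LYP-D3(BJ)/def2-SVP in the gas phase.

B: And the single points?

A: The first single point on those geometries gives a 62.1 kcal/mol barrier in electronic energy above the minimum at the reactant end of the path at M06-2X/def2-TZVP//B3LYP-D3(BJ)/def2-SVP in the gas phase. The second one gives a 60.2 kcal/mol barrier in electronic energy above the minimum at the reactant end of the path at ωB97M-V/def2-TZVP//B3LYP-D3(BJ)/def2-SVP in the gas phase.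

B: What separates the two ends of the path?

A: The calculation finds a reaction energy of 12.1 kcal/mol in electronic energy between the minima at the two ends of the path at B3LYP-D3(BJ)/def2-SVP in the gas phase. The first single point gives a reaction energy of 15.5 kcal/mol in electronic energy between the minima at the two ends of the path at M06-2X/def2-TZVP//B3LYP-D3(BJ)/def2-SVP in the gas phase. The second one gives a reaction energy of 12.6 kcal/mol in electronic energy between the minima at the two ends of the path at ωB97M-V/def2-TZVP//B3LYP-D3(BJ)/def2-SVP in the gas phase.

B: Now the barrier shifts, taken in the same sequence.

A: Going from B3LYP-D3(BJ)/def2-SVP to M06-2X/def2-TZVP//B3LYP-D3(BJ)/def2-SVP, in electronic energy in the gas phase, moves the barrier, counted from the minimum at the reactant end of the path, by 0.4 kcal/mol, which counts as about the same.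

B: And the remaining single point?

A: Going from B3LYP-D3(BJ)/def2-SVP to ωB97M-V/def2-TZVP//B3LYP-D3(BJ)/def2-SVP, in electronic energy in the gas phase, lowers the barrier, counted from the minimum at the reactant end of the path, by 1.5 kcal/mol.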